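`C/[CH:3]=[N+:4](/C)[O-:2].FC(F)(F)OC[C:9]#[CH:7]>>C[C@H:3]1[N:4](C)[O:2][C:9](COC(F)(F)F)=[CH:7]1`

`C/[CH:3]=[N+:4](/C)[O-:2].c1coc(C[C:9]#[CH:7])n1>>C[C@@H:3]1[N:4](C)[O:2][C:9](Cc2ncco2)=[CH:7]1`

The two reactions drawn here belong to one class: read from left to right, each is a 1,3-dipolar cycloaddition of a nitrone to an alkyne.

The single change lies in the alkyne: the trifluoromethoxy member carries a trifluoromethoxy group on the methylene carbon beside the triple bond, bound through its oxygen, and the oxazol-2-yl member carries at that carbon an oxazol-2-yl ring, a five-membered ring of three carbons, one oxygen and one nitrogen, bound through the carbon that lies between its two heteroatoms. The nitrone is the same molecule in both: C3 carries a methyl group and a hydrogen and is double-bonded to N4, which carries a second methyl group and O2, with a formal positive charge on N4 and a formal negative charge on O2. The alkyne is terminal: C7 carries a hydrogen, and C9 carries the methylene carbon. In both reactions two bonds form, C3-C7 and O2-C9. C3-N4 drops to a single bond, and C7-C9, a triple bond in the alkyne, is a double bond in the product. The methylene carbon stands between the changed group and C9, an atom that gains a bond; the group therefore sits one atom removed from the reacting atoms. Each product is a neutral five-membered ring of O2, N4, C3, C7 and C9, with the double bond between C7 and C9, methyl groups on C3 and N4, and the changed group on the methylene carbon at C9.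

For either member a barrier is the height above the separated molecules; the energies at both levels rest on the geometries optimised at B3LYP-D3(BJ)/def2-SVP; the barriers are given in electronic energy, in the gas phase; which barrier is the lower is said only for gaps over 1.0 kcal/mol. The trifluoromethoxy member comes to a barrier of 12.0 kcal/mol at B3LYP/def2-SVP, the oxazol-2-yl member to one of 14.4 kcal/mol, a gap of 2.4 kcal/mol with the trifluoromethoxy member as the lower. For the trifluoromethoxy member the barrier at B3LYP-D3(BJ)/def2-SVP is 5.2 kcal/mol, for the oxazol-2-yl member it is 6.2 kcal/mol, a gap of 1.0 kcal/mol: too close to call. Between B3LYP/def2-SVP and B3LYP-D3(BJ)/def2-SVP the two barriers move by -6.8 kcal/mol (the trifluoromethoxy member) and -8.2 kcal/mol (the oxazol-2-yl member); the gap between the two, counted as the oxazol-2-yl member's barrier less the trifluoromethoxy member's, changes from +2.4 kcal/mol to +1.0 kcal/mol, by 1.4 kcal/mol. Over 266 counted pairs, made of 274 reactions of this class, the same change of level moves a barrier by 7.4 kcal/mol in the median and a pair's gap by 0.6 kcal/mol, sizes without sign; eight of ten gaps move by 1.1 kcal/mol or less; 181 of the pairs have a gap that is called at B3LYP/def2-SVP: at B3LYP-D3(BJ)/def2-SVP the order is kept in 157 of these, turned round in 2 and too close to call in 22; the count takes in this pair too. When a further pair of the class is taken up, the gap at B3LYP/def2-SVP stands for the gap at B3LYP-D3(BJ)/def2-SVP, give or take 1.1 kcal/mol in eight cases of ten; a barrier by itself moves by 7.4 kcal/mol in the median, at least twice as far as a gap (0.6 kcal/mol); these numbers leave aside how near either level comes to the truth. This pair's own move of the gap, 1.4 kcal/mol, lies beyond the 1.1 kcal/mol that covers eight cases of ten; and the order that is called at B3LYP/def2-SVP cannot be called at B3LYP-D3(BJ)/def2-SVP.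

How often such an estimate holds was counted on some computed cases of the class; for further cases it may hold less often.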